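What am I looking at in this step, and what carries over to a further step of the same class?

Let us read the groups off the drawing, `C/[CH:7]=[C:9](\C#N)[O:2][B:5](C)C.[CH2:3]=[O:6]>>C[C@H:7]([C:9](C#N)=[O:2])[CH2:3][O:6][B:5](C)C`: C9 carries the cyano group and O2, C7 carries a methyl group and one hydrogen, C3 carries two hydrogens, and B5 carries two methyl groups.

As drawn, from left to right, this step is an aldol addition of a boron enolate to an aldehyde over a ring of six in which boron passes from the enolate's oxygen to the aldehyde's.

On the left stand two molecules. One is the enolate `C/[CH:7]=[C:9](\C#N)[O:2][B:5](C)C`, where a double bond joins C7 to C9 and O2 links C9 to B5. The other is formaldehyde `[CH2:3]=[O:6]`, where C3 and O6 share a double bond. On the right stands one molecule, `C[B:5](C)[O:6][CH2:3][C@H:7](C)[C:9](=[O:2])C#N`. Two bonds are new there: C7-C3 forms between the two carbon ends, and B5-O6 forms between boron and the aldehyde's oxygen. O2-B5 is lost. C9-O2 rises to a double bond, C7-C9 drops to a single bond, and O6-C3 drops to a single bond. In the product, C7 is a stereocentre with four different groups on it: the methyl group, its hydrogen, C3 and C9. C3 there is a methylene group between C7 and O6.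

Only the level of the energy changes: the geometries are those of B3LYP-D3(BJ)/def2-SVP; each reaction energy is taken between the separate, relaxed molecules of the two sides; the comparison is of electronic energies in the gas phase.

From B3LYP-D3(BJ)/def2-SVP to B3LYP-D3(BJ)/def2-TZVP this step's reaction energy goes from -28.8 kcal/mol to -23.9 kcal/mol; that is a shift of +4.9 kcal/mol.

Within the class, over 54 counted steps, shifts run from +3.9 kcal/mol to +5.6 kcal/mol in eight cases of ten, with a median of +4.9 kcal/mol; this step is among those counted and lies inside that span.

Given a further step of the class, the reaction energy at B3LYP-D3(BJ)/def2-TZVP is estimated as the one at B3LYP-D3(BJ)/def2-SVP plus 4.9 kcal/mol, give or take 1.0 kcal/mol, that span's farthest reach from its median; such a margin covers the move from one level to the other and says nothing of the error left at the second.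

Worked on this step, -28.8 kcal/mol plus 4.9 kcal/mol makes -23.9 kcal/mol: the value at B3LYP-D3(BJ)/def2-TZVP, to the tenth.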